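Here is the reaction on the board today: `O=[C:9]=[CH:8]F.BrC=[C:4]=[O:3]>>O=[C:9]1[C@H:8](F)/[C:4](=C/Br)[O:3]1`. Start with what sits on the reacting atoms. In the left-hand molecule, C8 carries one fluorine and one hydrogen and is double-bonded to C9, and C9 carries a doubly bonded oxygen of its own. In the right-hand molecule, a carbon bearing bromine and hydrogen is double-bonded to C4, and C4 is double-bonded to O3. So you are looking at two ketenes, one with fluorine and one with bromine.

What has to happen to join them? Compare the atoms on the right of the arrow with those on the left. C8 is bonded to C4 there, and C9 is bonded to O3. Two bonds form. Now look at what the two ketenes spend. The fluorine-bearing ketene reacts at its carbon-carbon double bond, C8-C9, which drops to a single bond. The bromine-bearing ketene reacts at its carbon-oxygen double bond, C4-O3, which also drops to a single bond. So the two ketenes do different jobs, although they look alike.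

What ring do you get? Walk round the product: C9, C8, C4, O3 and back to C9, a ring of four atoms. And what stays outside that ring? C9 keeps its doubly bonded oxygen, and C4 keeps its double bond to the bromine-bearing carbon. C8 keeps its fluorine and its hydrogen, and with four different groups on it, C8 is a stereocentre in the product.

How high is the barrier to all this?

No structure was relaxed in a solvent: each number there rests on single points at the gas-phase geometries and is set against the gas phase; energies are electronic, at B3LYP-D3(BJ)/def2-SVP, the barrier counted from the complex of the two partners; 0.5 kcal/mol or less counts as about the same. For this step the calculation finds a barrier of 13.1 kcal/mol in the gas phase. In the conductor-like model acetonitrile lowers the barrier by 5.8 kcal/mol and toluene lowers it by 3.0 kcal/mol. In SMD acetonitrile lowers the barrier by 6.3 kcal/mol and toluene lowers it by 3.0 kcal/mol. For each solvent the two continuum models, the conductor-like one and SMD, give barriers within 0.5 kcal/mol of each other. By charge is meant the IAO charge. The labelled atoms are C8 and C9 of the fluorine-bearing ketene and C4 and O3 of the bromine-bearing ketene: C8-C4 forms, C9-O3 forms, C8-C9 drops to a single bond and C4-O3 drops to a single bond. At the transition state the labelled atoms bear 0.15 e more charge, signs aside, than at the reactant end of the path. Of every 100 steps computed alike whose labelled atoms bear over 0.10 e more charge, signs aside, at the transition state, acetonitrile in the conductor-like model lowers the barrier in 64, leaves it about the same in 20 and raises it in 16: this step is one of the 64 with the lower barrier; in SMD acetonitrile lowers this step's barrier.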